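`N#CCC[CH2:6][C:4](=O)[CH:9]=[N+:7]=[N-:5]`

C4 is a ketone carbon: it carries the carbonyl oxygen and has two carbon neighbours. On one side stands C9, which bears one hydrogen and the diazo group, with N7 attached to C9 and N5 at the end. As drawn, N7 has the positive formal charge and N5 the negative one. On the other side stands C6, a methylene carbon. From C6 the chain runs on through two other methylene groups to the cyano group at its end. The whole molecule is `N#CCCCC(=O)C=[N+]=[N-]`, and with the reacting atoms labelled it is `N#CCC[CH2:6][C:4](=O)[CH:9]=[N+:7]=[N-:5]`.

The reaction as drawn is `N#CCC[CH2:6][C:4](=O)[CH:9]=[N+:7]=[N-:5]>>N#CCC[CH2:6][CH:9]=[C:4]=O.[N:7]#[N:5]`, and everything in it belongs to one step. C6 shifts from one carbon to its neighbour: C6-C4 breaks and the new bond C6-C9 forms. In the same step C9-N7 breaks, and the two nitrogen atoms leave the chain as a free molecule, `[N:7]#[N:5]`, in which N7-N5 rises to a triple bond. C4-C9 rises to a double bond. Two bonds are broken and one is made, counting only those that appear or vanish in the drawings.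

The organic product is the ketene `N#CCC[CH2:6][CH:9]=[C:4]=O`. C4 keeps the carbonyl oxygen and now stands at the end of the carbon chain, with double bonds on both sides of it. C9 keeps its hydrogen and C6 keeps its two. Reactant and product both have a straight chain of six carbons, and the two carbons at the far end from the cyano group have traded places. The cyano group and the two methylene groups beside it stay where they were, and none of their bonds changes.

As drawn, this reaction is a Wolff rearrangement; a card of that class is counted over 56 such reactions that we have computed ourselves, each with a path that joins its two ends; all of them start from a diazoketone in which a primary carbon shifts (Wolff). At ωB97M-V/def2-TZVP//B3LYP-D3(BJ)/def2-SVP in the gas phase, all energies are electronic; a barrier counts from the minimum at the reactant end of the path. Eight of ten barriers of the card lie between 33.0 kcal/mol and 36.1 kcal/mol; the median is 34.0 kcal/mol. Tried on its own members, each left out in turn, the median of the others misses the calculated barrier by 1.0 kcal/mol on the mean; 88% of these estimates lie within two kcal/mol. This reaction's own estimate, made without it, is 34.0 kcal/mol. Calculated, the barrier is 34.9 kcal/mol. Among the card's barriers this one lies inside the span that holds eight of ten. At 0.9 kcal/mol too low, the estimate's miss is about as large as the card's mean error of 1.0 kcal/mol. At the saddle point, for C6-C9 eight of ten of the card's reactions have 2.20 Å to 2.24 Å, the card estimates 2.22 Å, and the calculation gives 2.20 Å; for C6-C4 eight of ten of the card's reactions have 1.59 Å to 1.64 Å, the card estimates 1.60 Å, and the calculation gives 1.60 Å; for C9-N7 eight of ten of the card's reactions have 2.11 Å to 2.23 Å, the card estimates 2.19 Å, and the calculation gives 2.26 Å. Judged by how far the bond changes have come, the transition state is central.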